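Could you walk me through this reaction along its path, starting from the reactant end?

Gladly. We start at the reactant end, with the structures themselves, and the whole step as drawn is `COC(=O)C[N+:4](=[CH2:3])[O-:1].CC/[CH:7]=[CH:2]/C>>CC[C@H:7]1[O:1][N:4](CC(=O)OC)[CH2:3][C@@H:2]1C`.

The step drawn here, read from left to right, is a 1,3-dipolar cycloaddition of a nitrone to an alkene.

Take the nitrone. N4 carries the positive formal charge and O1 the negative one. N4 is double-bonded to C3, a methylene end, and singly bonded to O1. Its third substituent is a chain of one methylene carbon leading to the methyl ester group. Now take the alkene. C7 and C2 share the double bond, with an ethyl group on C7 and a methyl group on C2.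

On the right of the arrow, O1, N4, C3, C2 and C7 make up a ring of five atoms. Walk round it and you meet O1 bonded to N4, N4 to C3, C3 to C2, C2 to C7, and C7 back to O1. The ester chain stays on N4, the ethyl group on C7 and the methyl group on C2, and the formal charges are gone from the drawing.

Two new bonds close this ring: C3-C2 forms and O1-C7 forms. In the drawing, C3-N4 drops to a single bond and C2-C7 drops to a single bond, while N4-O1 is drawn single on both sides. The path followed here is the exo one.

Now we need numbers, so here are the terms for them. What follows is electronic energy at B3LYP-D3(BJ)/def2-SVP in the gas phase, with each barrier counted from the complex of the two partners, wherever nothing else is named. The bond orders are of Wiberg's kind, in the IAO basis.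

The atoms to watch are the two pairs, C3 with C2 and O1 with C7: at 23% of the stretch of the path in which the bonds change, the electronic energy at B3LYP-D3(BJ)/def2-SVP in the gas phase is 10.9 kcal/mol above the complex of the two partners, with C3-C2 at 2.52 Å (bond order 0.12), O1-C7 at 2.41 Å (0.11).

Where does the transition state lie? The transition state lies at 48% of the stretch of the path in which the bonds change.

How do C3-C2 and O1-C7 stand at that place? At 48% of the stretch of the path in which the bonds change, the electronic energy at B3LYP-D3(BJ)/def2-SVP in the gas phase is 15.2 kcal/mol above the complex of the two partners, with C3-C2 at 2.19 Å (bond order 0.38), O1-C7 at 2.18 Å (0.31).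

Is this transition state early or late? Early or late is judged here by the bond orders: on average the two forming bonds have come 36% of their way at the transition state (early under 40%, late over 60%), which makes it early; the place on the way, in per cent of the stretch, is a second measure.

Along the path the bonds change in one stage.

And how high is the transition state? In the calculation the step has a 15.2 kcal/mol barrier at B3LYP-D3(BJ)/def2-SVP in the gas phase, in electronic energy, above the complex of the two partners. Beside that figure stands an 18.2 kcal/mol barrier at ωB97M-V/def2-TZVP//B3LYP-D3(BJ)/def2-SVP in the gas phase, in electronic energy, above the complex of the two partners.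

Go on along the path and look again at the pairs C3 with C2 and O1 with C7: at 99% of the stretch of the path in which the bonds change, the electronic energy at B3LYP-D3(BJ)/def2-SVP in the gas phase is 17.5 kcal/mol below the complex of the two partners, with C3-C2 at 1.59 Å (bond order 0.95), O1-C7 at 1.60 Å (0.85).

The path goes on beyond the point at 99% of that stretch: the energy there is still 9.2 kcal/mol above the minimum at the product end of the path. The calculation gives a reaction energy of -26.7 kcal/mol at B3LYP-D3(BJ)/def2-SVP in the gas phase, in electronic energy, between the minima at the two ends of the path.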